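Exam question: trace the step `CC(=O)[C:5]#[N+:7][N-:9]C.[CH:1]#[CH:8]>>CC(=O)[c:5]1[n:7][n:9](C)[cH:8][cH:1]1` along its path from the two reactants to the product, and state which bonds form, where the transition state lies and how the new bonds relate to each other.

In `C[N-:9][N+:7]#[C:5]C(C)=O`, C5 carries the acetyl group, and the carbonyl carbon of that group is bonded directly to C5. C5 is drawn with a triple bond to N7, which bears a formal positive charge and has no substituent of its own. N7 is singly bonded to N9, which bears a formal negative charge and the methyl group. In `[CH:1]#[CH:8]`, C1 and C8 are joined by a triple bond, and each carries one hydrogen. The reacting ends of the chain are C5 and N9, one on either side of N7, and they face the two carbons C1 and C8. Two bonds form: C5-C1 and N9-C8. The product `CC(=O)[c:5]1[cH:1][cH:8][n:9](C)[n:7]1` holds a five-membered ring. In it the acetyl group stays on C5, the methyl group stays on N9, and C1 and C8 each keep their hydrogen. C5-N7, N7-N9 and C1-C8 stand in the ring as bonds between neighbours.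

As drawn, from left to right, this step is a 1,3-dipolar cycloaddition of a nitrile imine to an alkyne.

For the energies that come now, barriers are counted from the complex of the two partners; unless something else is named they are given in electronic energy, in the gas phase, at B3LYP-D3(BJ)/def2-SVP. Charges are IAO charges and bond orders are Wiberg bond orders in the IAO basis. The path runs in one stage.

Where does the transition state lie? The transition state lies at 13% of the stretch of the path in which the bonds change, and judged by how far the bond changes have come, the transition state is early.

How high is the barrier at that point? The calculation finds a 6.7 kcal/mol barrier in electronic energy above the complex of the two partners at B3LYP-D3(BJ)/def2-SVP in the gas phase. Beside that barrier stands a 9.5 kcal/mol barrier in electronic energy above the complex of the two partners at ωB97M-V/def2-TZVP//B3LYP-D3(BJ)/def2-SVP in the gas phase.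

The atoms to look at now are C5 and C1, then N9 and C8. At 25% of the stretch of the path in which the bonds change the electronic energy at B3LYP-D3(BJ)/def2-SVP in the gas phase is 4.3 kcal/mol above the complex of the two partners, with C5-C1 at 1.98 Å (bond order 0.43), N9-C8 at 2.66 Å (0.20).

Do the two new bonds change together or one after the other? Along the path N9-C8 lags behind C5-C1. C5-C1 reaches half of its change at 34% of the stretch of the path in which the bonds change, and N9-C8 reaches half of its change at 60% of that stretch.

The same two atom pairs, C5-C1 and N9-C8, are the ones to read again. At 99% of the stretch of the path in which the bonds change the electronic energy at B3LYP-D3(BJ)/def2-SVP in the gas phase is 93.2 kcal/mol below the complex of the two partners, with C5-C1 at 1.42 Å (bond order 1.25), N9-C8 at 1.50 Å (1.16). The point at 99% of that stretch is not the path's end: its energy stands 17.0 kcal/mol above the minimum at the product end of the path. The step has a reaction energy of -110.2 kcal/mol in electronic energy between the minima at the two ends of the path at B3LYP-D3(BJ)/def2-SVP in the gas phase.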